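Two molecules, `C/[CH:7]=[N+:6](/C)[O-:8]` and `C[C:9]#[C:2]Br`, can join in two ways, and a careful reader begins by asking what actually differs. Both paths use the carbon C7 and the oxygen O8 of the one molecule. Both also use the two carbons of the triple bond in the other: C2, which carries the bromine, and C9, which carries the methyl group. The difference lies in the pairing.

On the bromo-bearing carbon at carbon path, `C/[CH:7]=[N+:6](/C)[O-:8].C[C:9]#[C:2]Br>>C[C@H:7]1[N:6](C)[O:8][C:9](C)=[C:2]1Br`, C7-C2 forms and O8-C9 forms, and the product is `CC1=C(Br)[C@@H](C)N(C)O1`. On the bromo-bearing carbon at oxygen path, `C/[CH:7]=[N+:6](/C)[O-:8].C[C:9]#[C:2]Br>>C[C@H:7]1[N:6](C)[O:8][C:2](Br)=[C:9]1C`, C7-C9 forms and O8-C2 forms, and the product is `C[C:9]1=[C:2](Br)[O:8][N:6](C)[C@@H:7]1C`. Two bonds form on each path. Each product has a ring of five atoms, made up of C7, N6, O8, C2 and C9. On either path C7-N6 drops to a single bond, and C2-C9 goes from a triple bond to a double bond.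

The drawings settle the connections and leave the rest open. Where do the reacting atoms stand at each transition state? How high is each barrier? Which path has the lower one? And what separates the two transition states?

Take the bromo-bearing carbon at carbon path. At its transition state the reacting atoms form a ring of five atoms, and the question is how far apart the new bonding pairs stand. The optimised structure has lengths of 2.22 Å for C7-C2 and 2.20 Å for O8-C9 at the transition state of the bromo-bearing carbon at carbon path. Lengths alone are one view of a bond, a second measure is needed beside them, and bond orders are Wiberg bond orders in the IAO basis, at B3LYP-D3(BJ)/def2-SVP. On average the two forming bonds stand at 28% of their change in bond order at the transition state of the bromo-bearing carbon at carbon path.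

The swapped pairing needs the same inspection. On the bromo-bearing carbon at oxygen path the reacting atoms again form a ring of five atoms at the transition state. Its optimised structure has lengths of 2.27 Å for C7-C9 and 2.13 Å for O8-C2 at the transition state of the bromo-bearing carbon at oxygen path. On average the two forming bonds stand at 29% of their change in bond order.

With both structures described, the next thing to establish is their height, and that needs a convention: unless something else is named, an energy here is an electronic energy at ωB97M-V/def2-TZVP on geometries from B3LYP-D3(BJ)/def2-SVP in the gas phase, and a barrier is counted from the separated molecules. Both paths start from the same two molecules, and from the bromo-bearing carbon at carbon path to the bromo-bearing carbon at oxygen path the barrier in electronic energy above the separated molecules at ωB97M-V/def2-TZVP//B3LYP-D3(BJ)/def2-SVP in the gas phase goes up by 3.1 kcal/mol, from 13.1 kcal/mol to 16.2 kcal/mol. Of the fork set out at the start, the bromo-bearing carbon at carbon path is favoured over the bromo-bearing carbon at oxygen path, of the paths computed.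

What, then, sets the two transition states apart? A sceptic takes this one question at a time. Where along the way do they stand? The transition state is early in both paths. Do they differ in the share of bond change reached by the forming bonds? The mean share of their change in bond order that the two forming bonds have made at the transition state of the bromo-bearing carbon at carbon path, 28%, and that at the transition state of the bromo-bearing carbon at oxygen path, 29%, are about the same. How evenly do the two forming bonds of each path share the change? The synchronicity at the transition state of the bromo-bearing carbon at carbon path, 0.90, is smaller than that at the transition state of the bromo-bearing carbon at oxygen path, 0.97.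

The products deserve a look too. In each, C2 and C9 are joined by a double bond in the ring; the bromine-bearing carbon is bonded to C7 in the one and to O8 in the other. How do the two products stand against the starting molecules? The reaction energy in electronic energy between the separate, relaxed molecules of the two sides at ωB97M-V/def2-TZVP//B3LYP-D3(BJ)/def2-SVP in the gas phase on the bromo-bearing carbon at carbon path, -55.0 kcal/mol, is lower than that on the bromo-bearing carbon at oxygen path, -51.5 kcal/mol.

One check remains: how far does the gap in barriers hang on the method of calculation? For the reader who wants to test that, the barrier in electronic energy above the separated molecules at B3LYP-D3(BJ)/def2-SVP in the gas phase on the bromo-bearing carbon at carbon path, 8.0 kcal/mol, is lower than that on the bromo-bearing carbon at oxygen path, 11.4 kcal/mol.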